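`[CH3:1][OH:7].CC(C)(C)OC[C:6](C)=[O:5]`

I start with what is drawn. C1 carries three hydrogens, H1 among them, and the hydroxyl oxygen O7. H7 sits on O7. C6 is a carbonyl carbon, double-bonded to O5. One neighbour of C6 is a methyl group. The other is a methylene group, and that methylene leads to an ether oxygen bearing a tertiary butyl group.

I write the step out: `[CH3:1][OH:7].CC(C)(C)OC[C:6](C)=[O:5]>>[CH2:1]=[O:7].CC(C)(C)OC[C@H:6](C)[OH:5]`.

The step drawn here, read from left to right, is an uncatalysed transfer of two hydrogens from an alcohol to a carbonyl group.

I read the changes off the drawing. H1-C1 breaks and H1-C6 forms. O7-H7 breaks and H7-O5 forms. C1-O7 rises to a double bond. C6-O5 drops to a single bond.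

What should this cost? The forecaster pictured both hydrogens moving in one motion. It reasoned that the donor carbon-hydrogen bond would have to stretch a long way before the new one gained much. It also argued that the proton would have to reach a weakly basic carbonyl oxygen. The forecaster judged that the effects of the methyl group and the ether oxygen would roughly cancel.

The end point comes next. The forecaster reasoned that formaldehyde would be a comparatively unstabilised carbonyl. It concluded that oxidising methanol would cost more than reducing the other carbonyl would return. It thought the ether oxygen would offset part of that cost, and it expected a net step uphill.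

Now I need energies, so I fix the convention. Energies are given in electronic energy at ωB97M-V/def2-TZVP//B3LYP-D3(BJ)/def2-SVP in the gas phase, unless something else is named, and a barrier is counted from the separated molecules.

How high is the saddle point? The calculation gives a 31.0 kcal/mol barrier in electronic energy above the separated molecules at ωB97M-V/def2-TZVP//B3LYP-D3(BJ)/def2-SVP in the gas phase.

On that barrier, the blind forecast of 42.0 kcal/mol for the barrier in electronic energy above the separated molecules at ωB97M-V/def2-TZVP//B3LYP-D3(BJ)/def2-SVP in the gas phase was 11.0 kcal/mol too high.

I keep the geometries and change the method. In the calculation, with the saddle point and the minima on both sides kept as optimised at B3LYP-D3(BJ)/def2-SVP, the barrier in electronic energy above the separated molecules in the gas phase comes to 21.8 kcal/mol at B3LYP-D3(BJ)/def2-SVP, 30.2 kcal/mol at B3LYP/6-31G(d), 29.7 kcal/mol at M06-2X/def2-TZVP, 30.5 kcal/mol at ωB97X-D/6-311+G(d,p) and 31.0 kcal/mol at ωB97M-V/def2-TZVP.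

I take the shifts one at a time. Set against B3LYP-D3(BJ)/def2-SVP, B3LYP/6-31G(d)//B3LYP-D3(BJ)/def2-SVP raises the barrier, counted from the separated molecules, by 8.4 kcal/mol, both in electronic energy in the gas phase. Next, set against B3LYP-D3(BJ)/def2-SVP, M06-2X/def2-TZVP//B3LYP-D3(BJ)/def2-SVP raises the barrier, counted from the separated molecules, by 7.9 kcal/mol, both in electronic energy in the gas phase. Then, set against B3LYP-D3(BJ)/def2-SVP, ωB97X-D/6-311+G(d,p)//B3LYP-D3(BJ)/def2-SVP raises the barrier, counted from the separated molecules, by 8.7 kcal/mol, both in electronic energy in the gas phase.

I turn to where the step leads.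

The path has a 9.5 kcal/mol reaction energy in electronic energy between the minima at the two ends of the path at ωB97M-V/def2-TZVP//B3LYP-D3(BJ)/def2-SVP in the gas phase.

It also has an 11.2 kcal/mol reaction energy in electronic energy between the minima at the two ends of the path at B3LYP-D3(BJ)/def2-SVP in the gas phase.

The two sides have a 6.1 kcal/mol reaction energy in electronic energy between the separate, relaxed molecules of the two sides at ωB97M-V/def2-TZVP//B3LYP-D3(BJ)/def2-SVP in the gas phase.

The blind forecast of 6.0 kcal/mol for the reaction energy in electronic energy between the separate, relaxed molecules of the two sides at ωB97M-V/def2-TZVP//B3LYP-D3(BJ)/def2-SVP in the gas phase was 0.1 kcal/mol too low, which counts as a hit.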